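Let us begin with what you can read straight off the drawing of the reactant, `O=[C:5]([N:8]=[N+:3]=[N-:9])[c:1]1ccc(C(F)(F)F)cc1`. Start at C5, the carbonyl carbon. You can count three neighbours on it: the carbonyl oxygen, the ring carbon C1 and N8. What is N8? It is the inner end of an azide chain that runs N8, N3, N9, with a formal plus charge on N3 and a formal minus charge on N9. And what sits on the ring? The ring has six carbon atoms. A trifluoromethyl group stands on the ring carbon opposite C1.

Now put the products beside it: `N#N` and `O=C=Nc1ccc(C(F)(F)F)cc1`. Here is the whole step with its labels: `O=[C:5]([N:8]=[N+:3]=[N-:9])[c:1]1ccc(C(F)(F)F)cc1>>[N:9]#[N:3].O=[C:5]=[N:8][c:1]1ccc(C(F)(F)F)cc1`. The step drawn here, read from left to right, is a Curtius rearrangement.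

Compare the two sides atom by atom. C1 is bonded to C5 on the left and to N8 on the right, so C1-N8 forms and C1-C5 breaks. N8-N3 breaks as well, and N3 leaves with N9 as a nitrogen molecule. C5-N8 rises to a double bond. N3-N9 is drawn double on the left and triple on the right. The carbonyl oxygen stays on C5, and the ring keeps its trifluoromethyl group. That makes two bonds that break, one that forms, and two whose order goes up.

What is still open? Three things. How high is the barrier? Where on the path does the transition state lie? And do the bonds change together or one after the other?

Let me fix the terms of our walk along the path: unless something else is named, an energy here is an electronic energy at B3LYP-D3(BJ)/def2-SVP in the gas phase, and a barrier is counted from the minimum at the reactant end of the path. Bonds get a convention as well: the charges are IAO charges and the bond orders are of Wiberg's kind, in the IAO basis.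

So, where is the transition state? The transition state lies at 23% of the stretch of the path in which the bonds change, and judged by how far the bond changes have come, the transition state is early. Look there at the three bonds C1-N8, C1-C5 and N8-N3: how long is each, and what bond order does it hold? In the calculation, at 23% of the stretch of the path in which the bonds change the electronic energy at B3LYP-D3(BJ)/def2-SVP in the gas phase is 41.1 kcal/mol above the minimum at the reactant end of the path, with C1-N8 at 2.12 Å (bond order 0.18), C1-C5 at 1.56 Å (0.79), N8-N3 at 1.78 Å (0.50).

How high is the barrier, then? The climb to that saddle point comes out as a 41.1 kcal/mol barrier in electronic energy above the minimum at the reactant end of the path at B3LYP-D3(BJ)/def2-SVP in the gas phase. Beside it stands a 31.8 kcal/mol barrier in electronic energy above the minimum at the reactant end of the path at ωB97M-V/def2-TZVP//B3LYP-D3(BJ)/def2-SVP in the gas phase.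

Now for the third question. Take N8-N3 as your reference bond, and set C1-N8 and C1-C5 against it in turn. Do they keep pace with it? Along the path C1-N8 lags behind N8-N3, and along the path C1-C5 lags behind N8-N3. Where does each bond reach the middle of its change? N8-N3 reaches half of its change at 17% of the stretch of the path in which the bonds change. For the other two, C1-N8 reaches half of its change at 44% of that stretch, and C1-C5 reaches half of its change at 44% of that stretch.

Now go on to the far side of the stretch in which the bonds change. Look at C1 again: how firmly does it hold to C5 and to N8 there, and how far is N3 from N8? At 99% of the stretch of the path in which the bonds change the electronic energy at B3LYP-D3(BJ)/def2-SVP in the gas phase is 29.6 kcal/mol below the minimum at the reactant end of the path, with C1-N8 at 1.43 Å (bond order 0.96), C1-C5 at 2.14 Å (0.05), N8-N3 at 2.71 Å (0.01). At 99% of that stretch the path is not yet at its end: the energy there lies 17.6 kcal/mol above the minimum at the product end of the path. The calculation gives a -47.2 kcal/mol reaction energy in electronic energy between the minima at the two ends of the path at B3LYP-D3(BJ)/def2-SVP in the gas phase. For steps of this kind the more reliable ωB97M-V/def2-TZVP puts the reaction energy about 8 kcal/mol lower than B3LYP-D3(BJ)/def2-SVP does, which would make it about -55 kcal/mol for this step.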